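A methyl group changes carbons: that, the forecaster thought, was the whole step. I keep that thought and check it against the drawing myself. The reactant is `N=[C:5]=[C:7](O)[C:2](N)(O)[CH3:1]`. C1 is the methyl carbon. It is bonded to C2, which also bears an amino group and a hydroxyl group. C2 is bonded to C7, which bears a hydroxyl group. C7 is double-bonded to C5, and C5 is double-bonded to nitrogen. The product is `[H]/N=[C:5](\[C:7](O)=[C:2](/N)O)[CH3:1]`. There C1 is bonded to C5. C1-C2 breaks. C1-C5 forms. C7-C5 drops to a single bond. C7-C2 rises to a double bond. The reacting atoms C1, C2, C7 and C5 make a ring of four atoms at the transition state. I commit to that much.

Now the forecaster's reasoning. The forecaster pictured the methyl carbon bridging the three-carbon array, at roughly equal distances from C2 and C5. It reasoned that the amino and hydroxyl groups on C2 would steady whatever character develops there as the methyl group departs. The forecaster judged C5 a good acceptor for the migrating carbon. The forecaster thought the conjugated product would be the more stable side, so the barrier should come down from that of a plain alkyl shift. It reasoned that the constrained arrangement and the weak bonding of the methyl group would keep a real barrier in place. On the geometry, the forecaster expected the breaking bond to be slightly shorter than the forming one. On position, the forecaster expected a central transition state.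

Next I look at the saddle point itself. The geometry shows 2.25 Å for C1-C2 and 2.12 Å for C1-C5 at the transition state. The breaking bond is the longer, so the forecaster's guess that it would be slightly shorter than the forming bond does not hold. I want bond orders next, and one convention comes with them: bond orders are Wiberg bond orders in the IAO basis and charges are IAO charges, at B3LYP-D3(BJ)/def2-SVP on the data set's geometries. For the methyl carbon's two partial bonds the calculation gives a bond order of 0.34 for C1-C2 at the transition state and a bond order of 0.41 for C1-C5. For the carbon backbone it gives a bond order of 1.50 for C7-C5 and a bond order of 1.09 for C7-C2. On the share of change for each bond: C1-C2 has made 65% of its change in bond order, and C1-C5 has made 40% of its change in bond order. On the pair: on average the two forming and breaking bonds stand at 53% of their change in bond order. I glance at the charges too. The calculation puts -0.54 e on C1, with 0.38 e on C2 and 0.14 e on C5.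

Geometry done. Now I need energies, and their convention comes with them: barriers are counted from the reactant as the data set optimised it on its own; unless something else is named they are given in electronic energy, in the gas phase, at B3LYP-D3/TZVP. The RGD1 data set reports no path followed from this saddle point at a DFT level; it assigned the saddle point to this reaction with a trained classifier; the energies, at B3LYP-D3/TZVP, are the set's own, and the bond orders and charges are ours, at B3LYP-D3(BJ)/def2-SVP on the set's geometries. The data set lists this step in the opposite direction: the side told here as the reactant is the one that it lists as the product, and the barrier told here is counted from the data set's own energies of the saddle point and of that side. How high is the saddle point? The calculation gives a barrier in electronic energy at B3LYP-D3/TZVP in the gas phase (above the reactant as the data set optimised it on its own) that comes to 63.4 kcal/mol. What separates the two sides? The calculation gives a -18.6 kcal/mol reaction energy in electronic energy at B3LYP-D3/TZVP in the gas phase (between the molecules of the two sides, each as the data set optimised it on its own). And the way back? The calculation gives a reverse barrier of 82.1 kcal/mol in electronic energy at B3LYP-D3/TZVP in the gas phase (above the product as the data set optimised it on its own).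

Now item by item. On the breaking bond: the blind forecast of 2.10 Å for C1-C2 at the transition state came out 0.15 Å too short, which counts as a hit. On the forming bond: the forecast of 2.18 Å for C1-C5 came out 0.06 Å too long, which counts as a hit. On the position of the transition state: the blind forecast that the transition state would be central holds: the transition state is central. On the barrier: the blind forecast of 42.0 kcal/mol for the barrier in electronic energy at B3LYP-D3/TZVP in the gas phase (above the reactant as the data set optimised it on its own) came out 21.4 kcal/mol too low.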